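`CCOC(=O)C[c:7]1[n:9][n:4][n:6](C)[n:1]1>>CCOC(=O)C[C:7]#[N+:1][N-:6]C.[N:9]#[N:4]`

`CCCC[c:7]1[n:9][n:4][n:6](C)[n:1]1>>CCCC[C:7]#[N+:1][N-:6]C.[N:9]#[N:4]`

The pair shown is made of two reactions of a single class: from left to right as drawn, a loss of dinitrogen from a 2-substituted tetrazole to a nitrile imine each time.

The single change between the two structures lies in one substituent: the ethoxycarbonyl member carries an ethoxycarbonyl group where the propyl member carries a propyl group. Each left-hand side is one molecule, a five-membered tetrazole ring of four nitrogens and one carbon, with a methyl group on a ring nitrogen. In the labels, the ring runs C7, N9, N4, N6, N1 and back to C7, and the methyl group stands on N6. Each right-hand side holds two molecules. One is dinitrogen, made up of N9 and N4. The other is the nitrile imine, with a positive formal charge on N1 and a negative formal charge on N6. In both members, C7-N9 and N6-N4 break. C7-N1 and N4-N9, ring bonds on the left-hand side, are drawn as triple bonds on the right-hand side. The changed group sits on no atom whose bonds change: on each side of each reaction, a methylene carbon stands between it and C7.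

Two reaction energies within 1.0 kcal/mol of each other are too close to call; otherwise the more negative one is named as the lower; either member's reaction energy is a difference between the separate, relaxed molecules of the two sides: right-hand side less left-hand side; structures are not part of the comparison: reactants and products are those optimised at B3LYP-D3(BJ)/def2-SVP for both levels; the four reaction energies are electronic energies, computed for the gas phase.

For the reaction energy at B3LYP/def2-SVP the calculation returns 25.6 kcal/mol for the ethoxycarbonyl member and 24.2 kcal/mol for the propyl member; the two differ by 1.4 kcal/mol, with the propyl member the lower.

At B3LYP-D3(BJ)/def2-SVP the reaction energy of the ethoxycarbonyl member is 27.3 kcal/mol and that of the propyl member 27.4 kcal/mol: too close to call, the difference being 0.1 kcal/mol.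

Subtracting the ethoxycarbonyl member's reaction energy from the propyl member's gives the energy of a formal exchange: the propyl member's reaction forwards, the ethoxycarbonyl member's backwards.

As the level changes, the ethoxycarbonyl member's reaction energy shifts by +1.7 kcal/mol, the propyl member's by +3.2 kcal/mol; the difference reads -1.4 kcal/mol at B3LYP/def2-SVP and +0.1 kcal/mol at B3LYP-D3(BJ)/def2-SVP and so changes by 1.5 kcal/mol.

For 46 pairs from 46 reactions of the class, signs aside, the median is 3.2 kcal/mol for a reaction energy's shift and 0.3 kcal/mol for a difference's change, and 1.1 kcal/mol bounds the change in eight pairs out of ten; for the 26 pairs that can be ranked at B3LYP/def2-SVP, the ranking at B3LYP-D3(BJ)/def2-SVP is the same in 24, reversed in none and too close to call in 2; that count includes this pair.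

Given a further pair from this class, take the difference at B3LYP-D3(BJ)/def2-SVP to be its value at B3LYP/def2-SVP: within 1.1 kcal/mol of that value eight times out of ten; the lower member stays the lower in 24 of 26 pairs that can be ranked; single reaction energies are shifted at least twice as much, 3.2 kcal/mol against 0.3 kcal/mol in the median; whether either level is right in itself, these counts do not say.

Carried over unchanged, this pair's difference would be off by 1.5 kcal/mol, outside the 1.1 kcal/mol allowed; at B3LYP/def2-SVP the lower reaction energy belongs to the propyl member; at B3LYP-D3(BJ)/def2-SVP the call is too close.

How often such an estimate holds was counted on some computed cases of the class; for further cases it may hold less often.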